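`COC(=O)[N:6]=[N+:7]=[N-:9].O=C(C(F)(F)F)[CH:4]=[CH2:8]`

Your task is to find two bonds, N6-C4 and N9-C8, which have to be made here, and to see which bonds give way to them: `COC(=O)[N:6]=[N+:7]=[N-:9].O=C(C(F)(F)F)[CH:4]=[CH2:8]>>COC(=O)[N:6]1[N:7]=[N:9][CH2:8][C@H:4]1C(=O)C(F)(F)F`. The step drawn here, read from left to right, is a 1,3-dipolar cycloaddition of an azide to an alkene.

What stands on the left? One molecule is the azide, a chain of three nitrogens, N6, N7 and N9, with a formal positive charge on N7 and a formal negative charge on N9. N6 is the substituted end of that chain: it is bonded to the carbonyl carbon of a methyl ester group. The other molecule is a ketone with an alkene beside its carbonyl group. C8 is the methylene end of the alkene, and C4 carries one hydrogen and the carbonyl carbon, which in turn bears the trifluoromethyl group.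

And on the right? You have one molecule, with a ring of five atoms: N6, N7, N9, C8 and C4. No atom in it has a formal charge. Which atom meets which? N6 bonds to C4, the alkene carbon with the carbonyl group, and N9 bonds to C8, the methylene end.

What is gone? No bond breaks outright, and no atom leaves its partner. What you lose are two double bonds: C4-C8 drops to a single bond, and N6-N7 drops to a single bond. In the product, N6 has three single bonds, to N7, to C4 and to the ester carbon. The one double bond of the ring joins N7 to N9. C4 is a stereocentre, drawn with one defined configuration.

One set of geometries, optimised at B3LYP-D3(BJ)/def2-SVP, serves both levels; by reaction energy is meant the difference between the separate, relaxed molecules of the two sides; all energies are electronic energies in the gas phase. At B3LYP/def2-SVP this step's reaction energy is -19.1 kcal/mol; at B3LYP-D3(BJ)/def2-SVP it is -25.9 kcal/mol, a shift of -6.8 kcal/mol. In this class, with 636 steps counted, the shift has its median at -7.5 kcal/mol; -9.2 kcal/mol to -6.0 kcal/mol holds eight of ten; among those counted, this step lies inside that span. As to a further step of the class, its reaction energy at B3LYP/def2-SVP less 7.5 kcal/mol stands for the one at B3LYP-D3(BJ)/def2-SVP; 1.7 kcal/mol is the margin, as far as that span reaches from the median; the margin is on the shift between the two levels alone, not on how accurate either level is. Applied to this step, the rule turns -19.1 kcal/mol into -26.6 kcal/mol (less 7.5 kcal/mol), where B3LYP-D3(BJ)/def2-SVP gives -25.9 kcal/mol, 0.7 kcal/mol away, inside the margin.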